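`COC(=O)[C:2]1=[C:6](c2c(F)c(F)c(F)c(F)c2F)[C@H:1]2O[C@@H:5]1[CH:3]=[CH:8]2`

What has to be made and broken among the bonds C1-C6, C5-C2, C1-C8, C3-C5, C2-C6 and C8-C3 in `COC(=O)[C:2]1=[C:6](c2c(F)c(F)c(F)c(F)c2F)[C@H:1]2O[C@@H:5]1[CH:3]=[CH:8]2>>COC(=O)[C:2]#[C:6]c1c(F)c(F)c(F)c(F)c1F.o1[cH:1][cH:8][cH:3][cH:5]1`?

As drawn, from left to right, this step is a retro-Diels-Alder loss of an alkyne from a 7-oxanorbornadiene to a furan.

What is the reactant built from? A six-membered carbon ring runs through C1, C6, C2, C5, C3 and C8 and back to C1, and one oxygen atom bridges C1 and C5. That bridge divides the skeleton into two five-membered rings that share the oxygen, C1 and C5. As drawn, C2-C6 and C8-C3 are the two double bonds of the skeleton.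

What sits at the reacting atoms? C2 bears the methyl ester group and C6 the pentafluorophenyl ring, and neither carries a hydrogen. C1 and C5 each carry one hydrogen, the bridging oxygen and two ring carbons. C3 and C8 carry one hydrogen each.

Which bonds break? There are two, and both are single bonds: C1-C6 breaks and C5-C2 breaks. They are the two links between the substituted unit C2 and C6 and the oxygen-bridged part. No pair of atoms that stands apart in the reactant becomes bonded, and one molecule gives two.

What is new in the products? In the alkyne, C2-C6 rises to a triple bond, with the ester group on C2 and the pentafluorophenyl ring on C6. The furan is a five-membered ring of the oxygen with C1, C8, C3 and C5. In it, C1-C8 and C3-C5 each rise to a double bond and C8-C3 drops to a single bond.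

Both barriers are electronic energies in the gas phase, counted from the reactant at its lowest located minimum, on geometries from B3LYP-D3(BJ)/def2-SVP. Between B3LYP-D3(BJ)/def2-SVP and B3LYP-D3(BJ)/def2-TZVP this step's barrier moves by -1.8 kcal/mol: from 35.4 kcal/mol to 33.6 kcal/mol. The 153 steps of its class computed alike show -1.6 kcal/mol in the median for that change, eight of ten between -2.4 kcal/mol and -1.2 kcal/mol: this step lies inside that span. A next step of this class computed alike: its barrier at B3LYP-D3(BJ)/def2-SVP plus the class's median, give or take 0.8 kcal/mol, is what to expect at B3LYP-D3(BJ)/def2-TZVP: it held in eight of ten or more of these steps. For this step the sum is 33.8 kcal/mol and the barrier at B3LYP-D3(BJ)/def2-TZVP 33.6 kcal/mol: 0.2 kcal/mol apart, within the allowance. B3LYP-D3(BJ)/def2-TZVP puts this step's barrier too low: on the same geometries ωB97M-V/def2-TZVP gives 42.4 kcal/mol.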